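Molecule A, `Fc1cccc(c1)NC(=O)Cn1[cH:6][c:8](-[c:1]2[cH:10]cnc3[c:9]2[cH:12]ccc3)[c:2]([n:11]1)-[c:3]1nc(C)cc[cH:4]1`, reads best from the fluorophenyl ring, which sits on an amide nitrogen; the amide carbonyl leads to a methylene, and the methylene leads to a ring nitrogen of a pyrazole. Walking round that pyrazole, we reach C2, which holds C3 of a methylpyridine whose ring nitrogen stands next to C3. The next pyrazole carbon, C8, is joined to C1 of a quinoline, and C8-C1 is the bond to watch.

Molecule B, `[c:17]1([nH:18]c([n:21][c:23]1-[c:15]1[cH:19]cc(F)cc1)SC)-[c:22]1[cH:13]cnc2[nH]c([cH:16][c:20]12)-c1ccccc1`, reads from the methylthio group on an imidazole, past N18, to C17. From there C17-C22 leads to a pyrrolopyridine that carries a phenyl ring on its pyrrole part.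

In each the step is the passage of two joined aromatic rings through a common plane. In both drawings a carbon of an azole is joined to a carbon of a pyridine ring, and that pyridine carbon stands beside a ring fusion. A neural network potential named OrbMol v2 gave both energies and geometries. At the moving part, molecule A sets a pyrazole against a pyridine ring fused to a benzene ring, while molecule B sets an imidazole against a pyridine ring fused to a pyrrole ring. These molecules differ in more than the groups next to the axis.

Take molecule A first. Of the four atoms beside the axis of molecule A, C2 bears an aryl ring, C6 bears a hydrogen, C9 belongs to a fused ring and C10 bears a hydrogen. In the flat form of molecule A C2 lines up with C10, and C6 with C9. The hydrogens to watch are H10, H6 and H12, the last on the benzene ring carbon bonded to C9. The twist of one ring against the other of molecule A goes from about 75° in the first minimum to 0° in the transition state and to about 55° in the second minimum. The torsion angle C2-C8-C1-C9 of molecule A is 180° at the saddle point. At the transition state, where C2 of molecule A meets C10, C3···H10 is down to 2.25 Å. Where C6 of molecule A passes C9, the nearest approach is H6···H12 at 1.74 Å. C8-C1 of molecule A moves from 1.48 Å through 1.48 Å at the saddle to 1.47 Å. C3-C2 of molecule A turns as well on the way. Values are gas-phase electronic energy, measured from the starting minimum. The passage takes a climb of 9.8 kcal/mol to the saddle point for molecule A and leaves a return barrier of molecule A of 8.8 kcal/mol. A single starting conformer stands behind each barrier. The step of molecule A ends 1.0 kcal/mol above its start. The potential approximates ωB97M-V in def2-TZVPD.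

Now walk the same bond in the second drawing. Next to the axis of molecule B, C20 belongs to a fused ring, C13 bears a hydrogen, C23 bears an aryl ring and N18 bears a hydrogen. In the flat form of molecule B C23 lines up with C13, and N18 with C20. The atoms to watch are H13, H16 on the pyrrole ring, H18, and C15 of the fluorophenyl ring. The angle between the two ring planes of molecule B reads 3° at the saddle, against about 40° in the first minimum and about 40° in the second minimum. At the transition state the torsion angle C23-C17-C22-C20 of molecule B comes to 174°. On the edge where C23 of molecule B faces C13, the closest contact at the transition state is C15···H13 at 2.50 Å. At the transition state, where N18 of molecule B meets C20, H18···H16 is down to 1.83 Å. C17-C22 of molecule B stays at 1.46 Å throughout. The angle C23-C17-C22 of molecule B is 134° at all three points. The group joined through C23-C15 of molecule B turns as well. This passage takes a saddle point 4.5 kcal/mol above the start for molecule B. The end of molecule B lies at 0.1 kcal/mol against the start, which counts as level. A single saddle point was computed per molecule, and others may exist. Now set the pair of climbs side by side. Molecule A has the higher barrier, 5.3 kcal/mol above that of molecule B.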